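I look at `CN[C@H](C)C#[N+][O-]` and at `C[C@H]1NC/C1=N\O`, and I begin with what the forecaster thought on seeing them. The forecaster pictured one cyclic arrangement in which a hydrogen would be handed from the methyl carbon to the terminal oxygen. It reasoned that the new carbon-carbon bond would close a four-membered ring. That is the frame. Now its reasons.

The forecaster argued that closing so small a ring should force the attack on the linear group away from the ideal angle. It reasoned that this group would have to bend at its carbon and at its nitrogen. It mistakenly thought that the bond from the methyl carbon to hydrogen would be strong and unactivated, when in fact the neighbouring amine nitrogen weakens and activates that bond, though it did expect some help from the lone pair of that nitrogen. From these points the forecaster expected the climb to be costly.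

On the other side, the forecaster reasoned that the product should profit from a carbon-nitrogen double bond and from a strong bond of oxygen to hydrogen. It expected the step to give off energy, so it expected a saddle point that would not be late. Its guess for the position was central. It expected a carbon-carbon distance that would still be long there, and it expected a stretched bond from carbon to hydrogen.

Now I read the drawing myself. The labelled reaction is `C[C@@H](N[CH3:6])[C:2]#[N+:8][O-:9]>>C[C@H]1N[CH2:6]/[C:2]1=[N:8]\[OH:9]`. C6-H6 breaks. C6-C2 forms. O9-H6 forms. H6, C6, C2, N8 and O9 make a ring of five reacting atoms. I commit to that and go on to the geometry.

In the reactant the calculation gives C6-H6 measuring 1.09 Å in the reactant as the data set optimised it. The product has C6-C2 measuring 1.50 Å in the product as the data set optimised it and O9-H6 measuring 0.96 Å. The saddle point shows C6-H6 at 1.32 Å and C6-C2 at 1.99 Å and O9-H6 at 1.38 Å at the transition state.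

How far has each bond come? I need a convention here: the charges are IAO charges and the bond orders are of Wiberg's kind, in the IAO basis, at B3LYP-D3(BJ)/def2-SVP on the data set's geometries. The calculation gives C6-H6 with a bond order of 0.54 at the transition state, C6-C2 with a bond order of 0.37 and O9-H6 with a bond order of 0.35. The two bonds inside the linear group are next, and the calculation gives C2-N8 with a bond order of 2.09 and N8-O9 with a bond order of 1.23. On the shares of change: C6-H6 has made 44% of its change in bond order, C6-C2 has made 38% of its change in bond order, and O9-H6 has made 41% of its change in bond order. As a mean over them, on average the three forming and breaking bonds stand at 41% of their change in bond order.

Where does the charge sit? The calculation gives -0.07 e on C2 in the reactant as the data set optimised it and 0.13 e on H6. At the saddle point it gives 0.13 e on C2 at the transition state and 0.21 e on H6.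

Now the energies. A word on convention: energies are given in enthalpy at ωB97X-D3/def2-TZVP in the gas phase, unless something else is named, and a barrier is counted from the reactant as the data set optimised it. The data set of Grambow, Pattanaik and Green gives the geometries and the energies at ωB97X-D3/def2-TZVP; ours, on these geometries, are the bond orders, the charges and any energy named at B3LYP-D3(BJ)/def2-SVP; for the saddle point the set checked that the motion of the imaginary mode fits the bonds that change, and it reports no path followed down from it. The data set lists this step in the opposite direction: the side told here as the reactant is the one that it lists as the product, and the barrier told here is counted from the data set's own energies of the saddle point and of that side. The calculation gives a barrier in enthalpy at ωB97X-D3/def2-TZVP in the gas phase (above the reactant as the data set optimised it) that comes to 61.6 kcal/mol. Between the two sides it gives a -5.6 kcal/mol reaction energy in enthalpy at ωB97X-D3/def2-TZVP in the gas phase (between the two sides as the data set optimised them). For the way back it gives a reverse barrier of 67.3 kcal/mol in enthalpy at ωB97X-D3/def2-TZVP in the gas phase (above the product as the data set optimised it).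

I take the items one by one. On the position of the saddle point: the blind forecast that the transition state would be central holds: the saddle point is central. On the breaking bond: the blind forecast of 1.38 Å for C6-H6 at the transition state came out 0.06 Å too long, which counts as a hit. On the ring-closing bond: the forecast of 2.15 Å for C6-C2 came out 0.16 Å too long. On the height of the climb: the blind forecast of 38.0 kcal/mol for the barrier in enthalpy at ωB97X-D3/def2-TZVP in the gas phase (above the reactant as the data set optimised it) came out 23.6 kcal/mol too low.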